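What does this ring turn into, and which atoms change partners from left to right?

Start with what sits at the reacting atoms in the drawing: `O=[c:8]1[o:6][n:4][c:7]([CH2:3]c2cccnc2)[o:2]1>>O=[C:8]=[O:6].c1cncc([CH2:3][N:4]=[C:7]=[O:2])c1`. The step drawn here, read from left to right, is a loss of carbon dioxide from a dioxazolone to an isocyanate (the Lossen type).

The reactant is one molecule built on a five-membered ring with two ring oxygens, one ring nitrogen and two ring carbons. Going round it, C8 is bonded to O6, O6 to N4, N4 to C7, C7 to O2, and O2 back to C8. C8 bears a carbonyl oxygen outside the ring. C7 bears the methylene carbon C3, and C3 bears a pyridine ring, joined through a ring carbon with one carbon between it and the ring nitrogen. N4 carries no substituent, and its only neighbours are O6 and C7.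

Two molecules stand on the right. One is carbon dioxide, made of C8, O6 and the carbonyl oxygen. The other is the isocyanate, its chain running from C3 through N4 and C7 to O2.

C3 passes from C7 to N4: C3-N4 is the new bond, and C3-C7 is lost. N4-O6 breaks, and C8-O2 breaks. C7-O2 rises to a double bond, and O6-C8 rises to a double bond.

The geometries come from B3LYP-D3(BJ)/def2-SVP and stay the same at both levels; the comparison is of electronic energies in the gas phase; reaction energies are differences between the separate, relaxed molecules of the two sides. This step's reaction energy is -37.3 kcal/mol at M06-2X/def2-TZVP and -35.5 kcal/mol at ωB97M-V/def2-TZVP; that is a shift of +1.8 kcal/mol. Over 256 counted steps of this class, the same change of level shifts the reaction energy by +1.6 kcal/mol in the median, by +1.4 kcal/mol to +1.9 kcal/mol in eight of ten; this step, one of those counted, lies inside that span. With a further step of this class in hand, the reaction energy at ωB97M-V/def2-TZVP is estimated as the one at M06-2X/def2-TZVP plus 1.6 kcal/mol, usually to within 0.3 kcal/mol, as far as that span reaches from the median; it is the shift's spread that the margin measures: how near either level comes to the true value is another matter. Applied to this step, the rule turns -37.3 kcal/mol into -35.7 kcal/mol (plus 1.6 kcal/mol), against -35.5 kcal/mol at ωB97M-V/def2-TZVP, a gap of 0.2 kcal/mol, inside the margin.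

How often such an estimate holds was counted on some computed cases of the class; for further cases it may hold less often.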